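Let us put `[H]/N=[CH:8]/[O:7][C:5](C)=[C:3]=C` on the board and read what sits where. O7 is the hinge of the molecule. On one side it is bonded to C8, a carbon that carries one hydrogen and a double bond to an imine nitrogen, which has a hydrogen of its own. On the other side O7 is bonded to C5, which bears a methyl group and opens an allene: C5 is doubly bonded to C3, and C3 is doubly bonded again to a terminal methylene carbon.

Now the product, `[H]/N=[CH:8]/[C:3](=C)[C:5](C)=[O:7]`. Here C8 is attached to C3, and O7 keeps C5 as its only partner. Reading across the arrow, C3-C8 forms and C8-O7 breaks. In the drawing C5-O7 rises to a double bond, giving a methyl ketone, and C5-C3 drops to a single bond. The terminal methylene stays doubly bonded to C3, and the imine group travels unchanged. The group on C8 thus shifts from oxygen to carbon across C5, and at the saddle point the reacting atoms C3, C5, O7 and C8 form a ring of four atoms.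

What we want to know next is how high that saddle point lies, and what the number becomes when the level is changed while the structures are kept. Here is our convention: barriers are counted from the minimum at the reactant end of the path; unless something else is named they are given in electronic energy, in the gas phase, at B3LYP-D3(BJ)/def2-SVP.

How high is the climb, then? With the geometry's own level we obtain a barrier of 53.0 kcal/mol in electronic energy above the minimum at the reactant end of the path at B3LYP-D3(BJ)/def2-SVP in the gas phase. Across the whole step, the same level yields a reaction energy in electronic energy between the minima at the two ends of the path at B3LYP-D3(BJ)/def2-SVP in the gas phase that comes to -29.0 kcal/mol.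

We stay with this basis set and take away the dispersion term. That single point has a barrier of 53.6 kcal/mol in electronic energy above the minimum at the reactant end of the path at B3LYP/def2-SVP//B3LYP-D3(BJ)/def2-SVP in the gas phase. For the term itself, at B3LYP-D3(BJ)/def2-SVP, in electronic energy, the D3(BJ) dispersion term moves the barrier, counted from the minimum at the reactant end of the path, by 0.6 kcal/mol, which counts as about the same. The two minima then give a reaction energy in electronic energy between the minima at the two ends of the path at B3LYP/def2-SVP//B3LYP-D3(BJ)/def2-SVP in the gas phase that comes to -27.3 kcal/mol.

The remaining level changes both the functional and the basis set. On our structures the computed result is a barrier of 55.2 kcal/mol in electronic energy above the minimum at the reactant end of the path at ωB97M-V/def2-TZVP//B3LYP-D3(BJ)/def2-SVP in the gas phase, and for the step as a whole we find a reaction energy in electronic energy between the minima at the two ends of the path at ωB97M-V/def2-TZVP//B3LYP-D3(BJ)/def2-SVP in the gas phase that comes to -27.7 kcal/mol. How does that compare with where we began? Going from B3LYP-D3(BJ)/def2-SVP to ωB97M-V/def2-TZVP//B3LYP-D3(BJ)/def2-SVP, in electronic energy in the gas phase, raises the barrier, counted from the minimum at the reactant end of the path, by 2.3 kcal/mol.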